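One group is swapped, and nothing else. In `COC(OC)[C@H:7](C)[OH:8]` the carbon C7 carries a dimethoxymethyl group, and in `C[C@H:7]([OH:8])c1cccc(C(F)(F)F)c1` the same carbon carries a 3-(trifluoromethyl)phenyl group. The methyl group on C7, the hydroxyl group on C7 and the partner, the aldehyde `O=CCF`, stay as they are.

Here is the reaction as drawn for the dimethoxymethyl member: `COC(OC)[C@H:7](C)[OH:8].FC[CH:1]=[O:4]>>COC(OC)[C:7](C)=[O:8].FC[CH2:1][OH:4]`. The 3-(trifluoromethyl)phenyl member is drawn the same way. Reading the labels as I would read any scheme, the alcohol hands two hydrogens across to the aldehyde. H7 moves from carbon to carbon: H7-C7 breaks and H7-C1 forms. H8 moves from oxygen to oxygen: O8-H8 breaks and H8-O4 forms. C7-O8 rises to a double bond, and C1-O4 drops to a single bond. The drawing puts all of this in the same step.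

The swapped group therefore sits directly on C7, a reacting atom that gives up a hydrogen. Three questions come to mind. What does the swap do to the barrier? Does either hydrogen transfer look different at the transition state? Where does each reaction end?

Energies need a common footing, and here the level is ωB97M-V/def2-TZVP//B3LYP-D3(BJ)/def2-SVP in the gas phase, the energies are given in electronic energy and a barrier is counted from the separated molecules, unless something else is named. Setting the two alcohols side by side, from the 3-(trifluoromethyl)phenyl member to the dimethoxymethyl member the barrier in electronic energy above the separated molecules at ωB97M-V/def2-TZVP//B3LYP-D3(BJ)/def2-SVP in the gas phase goes up by 2.5 kcal/mol, from 23.9 kcal/mol to 26.4 kcal/mol.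

Now for the transition states, one hydrogen at a time. For any talk of how far a bond has come, bond orders are Wiberg bond orders in the IAO basis, at B3LYP-D3(BJ)/def2-SVP. The group sits on C7. The hydrogen to ask about now is H7, held between C7 and C1. How do H7-C7 and H7-C1 stand against each other in each member? At the transition state of the dimethoxymethyl member, H7-C7 and H7-C1 are about equally far along, and at the transition state of the 3-(trifluoromethyl)phenyl member, H7-C7 and H7-C1 are about equally far along.

Then the oxygen end, one atom away from the group. How do O8-H8 and H8-O4 stand? At the transition state of the dimethoxymethyl member, H8-O4 and O8-H8 are about equally far along, and at the transition state of the 3-(trifluoromethyl)phenyl member, H8-O4 and O8-H8 are about equally far along.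

And from one member to the other, what about the lengths of these four bonds and how far each has changed? The two members are about the same in the H7-C1 distance, the H8-O4 distance, the H7-C7 distance, the O8-H8 distance, the share of its change in bond order that H7-C1 has made, the share of its change in bond order that H8-O4 has made, the share of its change in bond order that H7-C7 has made and the share of its change in bond order that O8-H8 has made, all at the transition state. As for the place of the saddle point on the path, the transition state is central in both members.

Where does each step end? The aldehyde becomes the alcohol `OCCF` in both members. The dimethoxymethyl alcohol becomes the ketone `COC(OC)C(C)=O`, with a reaction energy for the dimethoxymethyl member of -4.0 kcal/mol in electronic energy between the separate, relaxed molecules of the two sides at ωB97M-V/def2-TZVP//B3LYP-D3(BJ)/def2-SVP in the gas phase. The other alcohol becomes the ketone `CC(=O)c1cccc(C(F)(F)F)c1`, with a reaction energy for the 3-(trifluoromethyl)phenyl member of -8.9 kcal/mol in electronic energy between the separate, relaxed molecules of the two sides at ωB97M-V/def2-TZVP//B3LYP-D3(BJ)/def2-SVP in the gas phase. Comparing the two ends, the reaction energy in electronic energy between the separate, relaxed molecules of the two sides at ωB97M-V/def2-TZVP//B3LYP-D3(BJ)/def2-SVP in the gas phase for the dimethoxymethyl member, -4.0 kcal/mol, is higher than that for the 3-(trifluoromethyl)phenyl member, -8.9 kcal/mol.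

The two barriers also stand at a second level of theory, where the barrier in electronic energy above the separated molecules at B3LYP-D3(BJ)/def2-SVP in the gas phase for the 3-(trifluoromethyl)phenyl member, 13.2 kcal/mol, is lower than that for the dimethoxymethyl member, 15.8 kcal/mol.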